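The forecaster thought at once of a shift of the alkynyl group from carbon to nitrogen. The starting structure is `C#[C:2][CH2:3][N:5](N)C(=C)C`. In it C2, the inner carbon of the ethynyl group, is bonded to the methylene carbon C3, and C3 is bonded to N5. N5 also bears an amino group and an isopropenyl group. The structure at the other end is `C#[C:2][N@+:5](N)(C(=C)C)[CH2-:3]`. There C2 is bonded to N5, N5 has four substituents and a formal positive charge, and C3 remains on N5 as a methylene group with a formal negative charge.

Which bonds have to change? N5-C2 forms. C3-C2 breaks. C3 and N5 stay bonded throughout, so the three reacting atoms make a ring of three atoms at the transition state.

How high did the forecaster put the climb? The forecaster reasoned that separating charge in a neutral molecule with no medium around it would be costly. It reasoned that the product should therefore lie high above the reactant, and that the barrier should be no smaller than that gap. The forecaster thought that the alkynyl group would be a fairly good migrating group. It reasoned that the amino and isopropenyl groups on N5 could help to carry the positive charge (probably a mistake, since a nitrogen with four substituents cannot share its charge by conjugation), while the negative carbon C3 would have no substituent to help it. The forecaster concluded that these supposed helps should take something off the cost.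

Where did the forecaster put the transition state? The forecaster argued that a step of this energetic direction should have a transition state that looks like the product. It pictured the breaking bond as stretched beyond a normal single bond, and it expected the forming bond to be near its final length. The forecaster pictured the migrating carbon as closer to nitrogen than to the negative carbon.

What is the geometry of the saddle point? The calculation gives N5-C2 at 1.40 Å and C3-C2 at 2.04 Å at the transition state. For comparison along the path, the calculation has C3-C2 at 1.47 Å at the reactant end of the path, and it has N5-C2 at 1.40 Å at the product end of the path.

How far have the two bonds come in electronic terms? A convention is needed here: the bond orders are of Wiberg's kind, in the IAO basis and the charges are IAO charges, at B3LYP-D3(BJ)/def2-SVP. The calculation gives a bond order of 0.98 for N5-C2 at the transition state and a bond order of 0.30 for C3-C2. Expressed as progress, N5-C2 has made 95% of its change in bond order, and C3-C2 has made 72% of its change in bond order. As for the sequence, along the path N5-C2 changes before C3-C2. On the shape of the path, the path runs in two stages through a single transition state, with no minimum between them.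

Where does the charge go? On the methylene carbon the calculation finds -0.16 e on C3 at the reactant end of the path and then -0.52 e on C3 at the transition state. On nitrogen it finds -0.11 e on N5 at the reactant end of the path and then 0.16 e on N5 at the transition state.

How high is the barrier? Before any energy, the convention: energies are given in electronic energy at ωB97M-V/def2-TZVP//B3LYP-D3(BJ)/def2-SVP in the gas phase, unless something else is named, and a barrier is counted from the minimum at the reactant end of the path. The calculation gives a barrier of 93.7 kcal/mol in electronic energy above the minimum at the reactant end of the path at ωB97M-V/def2-TZVP//B3LYP-D3(BJ)/def2-SVP in the gas phase. The functional can be varied on the same geometry: the same saddle point gives a barrier in electronic energy above the minimum at the reactant end of the path in the gas phase of 93.3 kcal/mol at B3LYP-D3(BJ)/def2-SVP, 93.8 kcal/mol at M06-2X/def2-TZVP and 93.7 kcal/mol at ωB97M-V/def2-TZVP. For the step as a whole the calculation gives a reaction energy of 83.8 kcal/mol in electronic energy between the minima at the two ends of the path at ωB97M-V/def2-TZVP//B3LYP-D3(BJ)/def2-SVP in the gas phase.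

Now the verdicts, item by item. On the position of the transition state: the blind forecast that the transition state would be late holds: this is a late transition state. On the breaking bond: the blind forecast of 1.95 Å for C3-C2 at the transition state came out 0.09 Å too short, which counts as a hit. On the forming bond: the forecast of 1.70 Å for N5-C2 came out 0.30 Å too long. On the barrier: the blind forecast of 65.0 kcal/mol for the barrier in electronic energy above the minimum at the reactant end of the path at ωB97M-V/def2-TZVP//B3LYP-D3(BJ)/def2-SVP in the gas phase came out 28.7 kcal/mol too low.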